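`C[SiH:7](C)[C:9](C1CC1)=[O:2]`

The carbonyl carbon C9 carries a dimethylsilyl group and a cyclopropyl group in the reaction `C[SiH:7](C)[C:9](C1CC1)=[O:2]>>C[SiH:7](C)[O:2][C:9]C1CC1`. The step drawn here, read from left to right, is a 1,2-shift of silicon from carbon to oxygen in an acylsilane. In the reactant, `C[SiH:7](C)[C:9](=[O:2])C1CC1`, C9 is double-bonded to O2 and singly bonded to Si7 and to a carbon of the three-membered ring. Si7 bears two methyl groups and one hydrogen, and O2 has C9 as its sole neighbour. Between the two structures, Si7-C9 breaks, Si7-O2 forms, and C9-O2 drops to a single bond. In the product, `C[SiH:7](C)[O:2][C:9]C1CC1`, O2 stands between Si7 and C9. C9 has two bonds, to O2 and to the ring carbon, carries no hydrogen and no formal charge, and is drawn as a carbene carbon. The zero of every barrier is the reactant at its lowest located minimum; the structures are the gas-phase ones throughout, and a solvent model is laid on them in single-point calculations; all barriers rest on electronic energies from B3LYP-D3(BJ)/def2-SVP. For this step the calculation gives a barrier of 35.5 kcal/mol in the gas phase and of 36.0 kcal/mol in a conductor-like polarizable continuum model of toluene, a shift of +0.5 kcal/mol with the change of medium. In the class as counted, 105 steps, this change of medium moves the barrier by +0.5 kcal/mol in the median; +0.1 kcal/mol to +0.9 kcal/mol covers eight of ten steps; this step belongs to those counted and lies within that span. Turning to a further step of this class, the barrier in the conductor-like model of toluene is estimated as the one in the gas phase plus 0.5 kcal/mol, plus or minus 0.4 kcal/mol, the farthest that the span runs from its median; no error of a continuum model is in that margin, only the spread of the shift; at 0.4 kcal/mol the margin is over half of the median's 0.5 kcal/mol: the rule says which way the barrier shifts rather than how far. For the step at hand, 35.5 kcal/mol plus 0.5 kcal/mol gives 36.0 kcal/mol, the very value computed in the conductor-like model of toluene, to the tenth; had nothing been added, 0.5 kcal/mol would lie between the two. With the geometries unchanged, a better level, ωB97M-V/def2-TZVP, gives this step a gas-phase barrier of 28.4 kcal/mol.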